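Notes to self on this step: `COc1cccc2c1C(=O)C=C[C@]21O[C@@H]2c3c1c[c:1]c(OC[CH:7]=[CH2:9])c3[C@H](O)[C@@H]1O[C@@H]12>>COc1cccc2c1C(=O)C=C[C@]21O[C@@H]2c3c1c[c:1]1c(c3[C@H](O)[C@@H]3O[C@@H]32)OC[CH:7][CH2:9]1`. What sits on the reacting atoms? C1 is an arene ring carbon with an open valence and no hydrogen. Its ring neighbour carries the ether oxygen of the allyl group, and that oxygen is joined through a methylene to C7. C7 bears one hydrogen and is double-bonded to C9, a methylene end. Its other ring neighbour carries a hydrogen. C9-C1 forms, and C9-C7 falls to a single bond. In the product, C7 carries the open valence.

The change drawn is an attack of an aryl radical on an allyl group that makes a six-membered ring.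

The forecaster reasoned that aryl radicals are very reactive. It argued that a strong new sigma bond to an aromatic carbon would be traded for a pi bond. It expected an early transition state. The short tether should add some cost, since the alkene would have to twist for C9 to reach C1. Free energy should add a further penalty, since the rotors of the allyl chain would be frozen at the transition state. The forming bond should be long at such a transition state, and the tether should pull it in slightly.

Now the geometry. The saddle point shows C9-C1 of length 2.33 Å at the transition state. The forecast of 2.32 Å for C9-C1 proved 0.01 Å too short. The alkene bond shows C9-C7 of length 1.32 Å at the path's reactant end, C9-C7 measuring 1.34 Å at the transition state and C9-C7 measuring 1.48 Å at the path's end. The new bond comes to C9-C1 measuring 1.51 Å at the product end.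

How high is the climb? Here counting starts at the minimum at the start of the path, with gas-phase free energy (low modes treated after Grimme, 1 atm and 298 K). Behind the geometries and energies stands a neural network potential, OrbMol v2. The computation shows an 8.6 kcal/mol barrier. The blind forecast of 8.5 kcal/mol for the barrier ended up 0.1 kcal/mol too low. The step closes with a reaction energy that comes to -36.0 kcal/mol from the first minimum to the last. The barrier is that of a single initial conformer. The potential imitates ωB97M-V in def2-TZVPD.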